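A: Here is the step, with labels on the reacting atoms: `c1cc(cc(F)c1[C:8](/[CH:4]=[CH:7]/c1cc(ccc1CN(C)C)-c1ccccc1)=O)OC.C(C(OC)=O)[S-:1]>>[S:1]([C@@H:7](/[CH:4]=[C:8](/[O-])c1c(F)cc(OC)cc1)c1cc(-c2ccccc2)ccc1CN(C)C)CC(=O)OC`. The forecaster reasoned that S1 would attack C7 and that negative charge would flow through C4 onto the oxygen on C8.

B: Read left to right, the step is a conjugate addition of a thiolate to an unsaturated carbonyl compound. What did the forecaster have to go on?

A: The forecaster saw the structures, the changing bonds, the method and what was asked, and no number.

B: What did it make of the thiolate?

A: The forecaster judged the thiolate soft and very nucleophilic, and it reasoned that the neighbouring ester group would tame it somewhat by induction. It expected the thiolate held against the polar substrate to be fairly well stabilised.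

B: And the substrate?

A: The forecaster expected the ortho fluorine to stabilise the developing enolate, and it expected the para methoxy group to offset part of that. The forecaster assumed that the dimethylaminomethyl group on the ring at C7 would hinder attack. It also expected attack to cost the conjugation between that ring and the alkene.

B: Where does that leave the energy?

A: The forecaster argued that the step should be close to thermoneutral or mildly uphill, since a sulfur anion would be traded for a delocalised enolate and a carbon-sulfur sigma bond would replace a pi bond. The forecaster concluded that a real barrier should remain.

B: And the new bond at the saddle point?

A: The forecaster reasoned that such a bond should remain long, well beyond its length in the product. It thought near-thermoneutral energetics should put the transition state around the middle to early part of the step.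

B: Now the calculation. What is the barrier?

A: For the energies, the scale is gas-phase electronic energy, from the two partners' complex. The neural network potential OrbMol v2 supplied structures and energies. The potential imitates ωB97M-V with def2-TZVPD. Energies and geometries both include a correction from a small network taught on related steps at the potential's target DFT level. This step has a 3.6 kcal/mol barrier. The blind guess of 9.0 kcal/mol for the barrier was 5.4 kcal/mol too high. A single arrangement and conformer of the partners was followed, and a lower one may exist.

B: And the energy of the product against the reactants?

A: The computation yields a reaction energy of -1.5 kcal/mol from the first minimum to the last.

B: What do the bonds look like at the transition state?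

A: Here, Wiberg bond orders and charges were taken from GFN2-xTB. The computed structure has a bond order of 0.32 for C7-S1 in the transition state, beside a bond order of 1.49 for C4-C7 and a bond order of 1.23 for C8-C4.

B: And the C7-S1 distance?

A: The product side has a C7-S1 distance of 1.90 Å at the product end of the path, and the saddle point has C7-S1 measuring 2.46 Å at the saddle point. The forecast of 2.40 Å for C7-S1 lay 0.06 Å too short. The saddle point lies below the separated partners.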